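Three bonds are at stake in `CC(C)(C(F)(F)F)[C:5]#[CH:7].C[BH:8]C>>CC(C)(C(F)(F)F)/[CH:5]=[CH:7]/[B:8](C)C`: C7-B8 and C5-H8 form, and B8-H8 breaks. Read off the drawing, C7 is the terminal carbon of the triple bond and carries a hydrogen, while C5 is attached to a carbon that bears two methyl groups and a trifluoromethyl group. B8 carries two methyl groups besides H8. In the product, boron stands on C7 and the former H8 stands on C5. As drawn, from left to right, this step is a hydroboration of an alkyne by a free monomeric borane, boron and hydrogen adding to one side over four centres.

What has to be known before a number for this step can be taken at face value? A sceptic asks for the level, as a barrier is always a barrier at some level. The saddle point and the minima on both sides were optimised at B3LYP-D3(BJ)/def2-SVP, and every other level is a single point on those geometries. How high is the barrier at the level of the geometries? How far does the number differ at the other levels? And from which starting point is it counted? The convention has to be fixed now: barriers are counted from the separated molecules; unless something else is named they are given in electronic energy, in the gas phase, at B3LYP-D3(BJ)/def2-SVP.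

What does a change of level do to this one barrier? Set against B3LYP-D3(BJ)/def2-SVP, M06-2X/6-311+G(d,p)//B3LYP-D3(BJ)/def2-SVP raises the barrier, counted from the separated molecules, by 1.8 kcal/mol, both in electronic energy in the gas phase. The remaining level needs its own look: set against B3LYP-D3(BJ)/def2-SVP, ωB97X-D/6-311+G(d,p)//B3LYP-D3(BJ)/def2-SVP raises the barrier, counted from the separated molecules, by 1.6 kcal/mol, both in electronic energy in the gas phase.

A shift alone leaves the height open. What are the barriers themselves? With the saddle point and the minima on both sides kept as optimised at B3LYP-D3(BJ)/def2-SVP, the barrier in electronic energy above the separated molecules in the gas phase comes to 0.2 kcal/mol at B3LYP-D3(BJ)/def2-SVP, 2.0 kcal/mol at M06-2X/6-311+G(d,p) and 1.8 kcal/mol at ωB97X-D/6-311+G(d,p).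

Now the starting point. The saddle point can also be measured against the complex of the two partners. How high is it from there? From that complex, the calculation has a barrier in electronic energy above the complex of the two partners at ωB97X-D/6-311+G(d,p)//B3LYP-D3(BJ)/def2-SVP in the gas phase that comes to 6.8 kcal/mol. And at the level of the geometries? Here the optimised structures carry a barrier in electronic energy above the complex of the two partners at B3LYP-D3(BJ)/def2-SVP in the gas phase that comes to 5.1 kcal/mol. Counted from the complex of the two partners the barrier in electronic energy at B3LYP-D3(BJ)/def2-SVP in the gas phase is 4.9 kcal/mol higher than counted from the separated molecules. Keep basis-set superposition in mind: with a double-zeta basis, partners that sit close use each other's basis functions, so the complex and the saddle point both come out a few kcal/mol too low relative to the separated molecules.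

One question is still open: what is the whole step worth between its two ends? The comparison sets the separate molecules `C#CC(C)(C)C(F)(F)F` and `CBC` against the separate product `CB(C)/C=C/C(C)(C)C(F)(F)F`. The calculation assigns the step a -55.7 kcal/mol reaction energy in electronic energy between the separate, relaxed molecules of the two sides at B3LYP-D3(BJ)/def2-SVP in the gas phase. Next in the series stands a -51.2 kcal/mol reaction energy in electronic energy between the separate, relaxed molecules of the two sides at M06-2X/6-311+G(d,p)//B3LYP-D3(BJ)/def2-SVP in the gas phase. Last comes a -54.0 kcal/mol reaction energy in electronic energy between the separate, relaxed molecules of the two sides at ωB97X-D/6-311+G(d,p)//B3LYP-D3(BJ)/def2-SVP in the gas phase.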